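`O=[C:8]1[CH2:2]/[C:1](=C/c2ccncc2)[O:6]1>>O=[C:8]=[CH2:2].C(c1ccncc1)=[C:1]=[O:6]`

`O=[C:8]1[CH2:2]/[C:1](=C/OC(F)(F)F)[O:6]1>>O=[C:8]=[CH2:2].FC(F)(F)OC=[C:1]=[O:6]`

Each of the two reactions drawn here, read from left to right, is a [2+2] cycloreversion of a 4-alkylidene beta-lactone to two ketenes.

What stays the same in both reactions is the four-membered ring and the way it comes apart. Each reactant is a lactone whose ring holds the carbonyl carbon C8, the methylene carbon C2, the carbon C1 and the ring oxygen O6. C8 carries the carbonyl oxygen outside the ring, and C1 carries a carbon-carbon double bond outside the ring. In both members C2-C1 and C8-O6 break. C2-C8 rises to a double bond, and O6-C1 rises to a double bond. The one change between the members lies on the outer carbon of the double bond at C1. The 4-pyridyl member bears a pyridine ring there, joined through the carbon opposite its nitrogen; the trifluoromethoxy member bears a trifluoromethoxy group, joined through its oxygen. That outer carbon neither gains nor loses a bond, and it is bonded to C1, a ring atom that loses one. One product in both members is the parent ketene, built from C2 and C8. The other is a substituted ketene, built from C1 and O6, with the outer carbon still bearing the pyridine ring or the trifluoromethoxy group.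

The geometries come from B3LYP-D3(BJ)/def2-SVP for both levels; both members' barriers are counted from the reactant at its lowest located minimum; gaps of 1.0 kcal/mol or less are left uncalled; electronic energy and the gas phase hold for every barrier here. The 4-pyridyl member's barrier stands at 44.5 kcal/mol and the trifluoromethoxy member's at 46.6 kcal/mol at M06-2X/def2-TZVP, a gap of 2.1 kcal/mol with the 4-pyridyl member as the lower. At ωB97M-V/def2-TZVP, the 4-pyridyl member has a barrier of 44.9 kcal/mol and the trifluoromethoxy member one of 46.8 kcal/mol: the two lie 1.9 kcal/mol apart, and the 4-pyridyl member has the lower barrier. With the change of level the 4-pyridyl member's barrier moves by +0.4 kcal/mol and the trifluoromethoxy member's by +0.2 kcal/mol: the gap (the trifluoromethoxy member's barrier less the 4-pyridyl member's) goes from +2.1 kcal/mol to +1.9 kcal/mol and so moves by 0.2 kcal/mol. For the 39 pairs counted in this class, which 40 reactions make up, the same change of level moves a barrier by 0.5 kcal/mol in the median and a pair's gap by 0.2 kcal/mol, sizes without sign; eight of ten gaps move by 0.4 kcal/mol or less; among the 26 pairs with a called gap at M06-2X/def2-TZVP the order is the same at ωB97M-V/def2-TZVP for 23, the other way round for none and too close to call for 3; this pair is one of those counted. Should a further pair of this class come up, the gap at M06-2X/def2-TZVP carries over to ωB97M-V/def2-TZVP as it is, within 0.4 kcal/mol in eight cases of ten; a barrier by itself moves by 0.5 kcal/mol in the median, at least twice as far as a gap (0.2 kcal/mol); these numbers leave aside how near either level comes to the truth. With 0.2 kcal/mol, the move of this pair's gap lies within the 0.4 kcal/mol that eight of ten keep; the pair's order holds: the 4-pyridyl member has the lower barrier at M06-2X/def2-TZVP and at ωB97M-V/def2-TZVP.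

How often such an estimate holds was counted on some computed cases of the class; for further cases it may hold less often.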